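`[CoH:4]<-1(<-[C-]#[O+])(<-[C-]#[O+])(<-[C-:2]#[O+])<-[CH2:1]=[CH:3]1C[C@@]1(OC(Nc2c1cc(Cl)cc2)=O)C(F)(F)F`

A: Next to the cobalt Co4 sit the hydrogen H4 and the alkene C1-C3, and the step looks like this: `[CoH:4]<-1(<-[C-]#[O+])(<-[C-]#[O+])(<-[C-:2]#[O+])<-[CH2:1]=[CH:3]1C[C@@]1(OC(Nc2c1cc(Cl)cc2)=O)C(F)(F)F>>[Co:4](<-[C-:2]#[O+])([C@H:3](C[C@]1(C(F)(F)F)OC(=O)Nc2c1cc(Cl)cc2)[CH3:1])(<-[C-]#[O+])<-[C-]#[O+]`.
B: The ligands on Co4 at the start include three carbon monoxide ligands. Arrows in the drawing mark atoms through which ligands lend electrons to the metal, and neighbouring carbons with arrows are held side-on as one unit.
A: A methylene links C3 to the ring carbon bearing the trifluoromethyl group, and that ring is a cyclic carbamate fused to a chlorobenzene. What happens at the metal?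
B: The drawing shows an insertion of an alkene into a cobalt-hydrogen bond that gives the branched alkyl. In the end drawing C3 is bonded to Co4, and C1 carries the former H4 as a methyl group.
A: Which bonds are at work?
B: C1-H4 forms while Co4-H4 and Co4-C1 turn into an agostic contact. Both geometries and energies are those of OrbMol v2, which is a neural network potential; OrbMol v2 approximates ωB97M-V/def2-TZVPD, and a small network taught at this level on similar steps corrected energies and geometries alike.
A: Now for what the drawing leaves open. Does H4 part from the metal in the end?
B: It is not drawn, but at the end H4 and C1 are still held by Co4, an agostic contact.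
A: How does the alkene lie before the step begins?
B: At the start the alkene is already lined up with the bond from Co4 to H4.
A: Where does the carbonyl carbon C2 stand relative to H4?
B: On Co4, C2 starts opposite H4, and at the end it stands beside H4.
A: Were other ligand arrangements tried?
B: One arrangement of the ligands was computed.
A: Which spin state was taken?
B: The complex was treated as a singlet throughout.
A: Then the shape at the three points. What does H4 do on the metal?
B: Co4-H4 moves from 1.47 Å through 1.50 Å at the top of the barrier to 1.75 Å.
A: And on its way to carbon?
B: C1-H4 passes from 1.67 Å at the top of the barrier to 1.17 Å in the final form.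
A: What about Co4-C1?
B: Co4-C1 runs from 2.21 Å in the starting form to 2.13 Å at the top of the barrier and to 2.21 Å in the final form.
A: And the other alkene carbon, with the alkene bond itself?
B: At the top of the barrier Co4-C3 is 2.09 Å, in the final form 1.96 Å. C3-C1 passes from 1.36 Å in the starting form to 1.40 Å at the top of the barrier and to 1.50 Å in the final form.
A: Which angles mark the top of the barrier?
B: At the top of the barrier the angle C3-Co4-H4 comes to 90°, and the angle Co4-H4-C1 is 84° at the top of the barrier.
A: And the energies? How high is the barrier?
B: Gas-phase electronic energy is meant, measured from the starting minimum. The step crosses a saddle point 1.1 kcal/mol above the start. The path started from a single initial conformer.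
A: How far down does it end?
B: The end lies 7.4 kcal/mol below the start.
A: How firmly can one read that barrier?
B: In one direction, forward or back, the barrier lies near the method's error.
A: What do those energies leave aside?
B: Zero-point energy is not part of the electronic energies, and a hydrogen moves in this step.
A: And the remainder of the molecule and of the cycle?
B: No other reactive group of the molecule was tried. The remaining steps of the cycle were left out. The calculation did not choose which carbon ends on cobalt; the drawing set it.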